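`C[C@H:2]1[CH:5]=[C:4](c2ccccn2)[CH2:3][N:7]=[N:1]1`

Notes on this one, structures first. C2 carries a methyl group and one hydrogen, and it is the one stereocentre of the reactant. C3 is a methylene with two hydrogens. C4 bears a pyridine ring, attached through the carbon next to the pyridine nitrogen, and C5 carries one hydrogen. N1 and N7 carry nothing beyond their ring neighbours: N1 is bonded to C2, N7 to C3. As drawn, the whole thing goes like this: `C[C@H:2]1[CH:5]=[C:4](c2ccccn2)[CH2:3][N:7]=[N:1]1>>C/[CH:2]=[CH:5]/[C:4](c1ccccn1)=[CH2:3].[N:7]#[N:1]`.

The reactant is a six-membered ring running C2, N1, N7, C3, C4, C5 and back to C2, with two double bonds in it, N7-N1 and C5-C4. The two nitrogens leave as dinitrogen, so C2-N1 and C3-N7 both break, and N7-N1 rises to a triple bond. The four carbons stay joined in a chain, C2, C5, C4, C3. In that chain C2-C5 rises to a double bond, C4-C3 rises to a double bond and C5-C4 drops to a single bond, so the chain ends up with a double bond at each end and a single bond in the middle. Every carbon keeps the hydrogens it has. In the diene the methyl group stands on C2, the pyridine ring stands on the inner carbon C4, and C3 is the methylene end. The methyl group and C4 are drawn trans across C2-C5, and the stereocentre at C2 is gone. Read from right to left, the equation is dinitrogen adding across the two ends of a diene, C2 and C3, to close the six-membered ring.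

Each number in a solvent rests on single points at the gas-phase geometries, in electronic energy at B3LYP-D3(BJ)/def2-SVP, and is set against the gas phase; the barrier is counted from the minimum at the reactant end of the path; up to 0.5 kcal/mol counts as about the same. In the calculation, the loss of dinitrogen from the ring has a barrier of 8.9 kcal/mol in the gas phase. The pyridine ring stands on C4 and comes through the step as drawn. In the conductor-like model acetonitrile raises the barrier by 1.8 kcal/mol and toluene raises it by 1.0 kcal/mol. In SMD acetonitrile raises the barrier by 2.4 kcal/mol and toluene raises it by 1.4 kcal/mol. The two continuum models part most for acetonitrile: SMD gives a barrier 0.6 kcal/mol higher than the conductor-like model. By charge is meant the IAO charge. The labelled atoms are the six atoms of the drawn ring, C2, C5, C4, C3, N7 and N1: at them C2-N1 and C3-N7 break, C2-C5 and C4-C3 rise to double bonds, N7-N1 rises to a triple bond, and C5-C4 drops to a single bond. Signs aside, the labelled atoms bear about as much charge at the transition state as at the reactant end of the path. Of every 100 steps computed alike whose labelled atoms bear about as much charge, signs aside, at the transition state, acetonitrile in the conductor-like model lowers the barrier in 51, leaves it about the same in 33 and raises it in 16: this step is one of the 16 with the higher barrier; in SMD acetonitrile raises this step's barrier.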